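`COCC(COC)[S@@H+:8][SiH2-:2]`

What is the barrier of the step below, and which numbers can rightly carry that name?

The sulfur S8 carries the hydrogen H8 and a secondary carbon whose other two arms are methoxymethyl groups; the silicon Si2 carries two hydrogens of its own and is bonded to S8. The drawing puts a positive formal charge on S8 and a negative one on Si2. The step as drawn is `COCC(COC)[S@@H+:8][SiH2-:2]>>COCC(COC)[S:8][SiH3:2]`. The step drawn here, read from left to right, is a shift of a hydrogen from sulfur to silicon in the Lewis adduct of a silylene with a single thiol molecule, the second half of the insertion into the S-H bond, computed in the gas phase. In the same step the Si2-H8 bond forms and the S8-H8 bond breaks, and in the product neither S8 nor Si2 bears a formal charge.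

Two things are open. How high does the saddle point stand in each kind of energy, and from which minimum is the height counted?

The level is ωB97M-V/def2-TZVP//B3LYP-D3(BJ)/def2-SVP in the gas phase, the energies are given in electronic energy and a barrier is counted from the reactant at its lowest located minimum, unless something else is named. The bare electronic energy comes first, and the calculation gives a 22.8 kcal/mol barrier at ωB97M-V/def2-TZVP//B3LYP-D3(BJ)/def2-SVP in the gas phase, in electronic energy, above the reactant at its lowest located minimum. Zero-point energy is the next term, and with it the step has a 20.4 kcal/mol barrier at ωB97M-V/def2-TZVP//B3LYP-D3(BJ)/def2-SVP in the gas phase, in electronic energy with zero-point energy, above the reactant at its lowest located minimum. Read as a shift, the barrier, counted from the reactant at its lowest located minimum, falls by 2.4 kcal/mol when electronic energy with zero-point energy takes the place of electronic energy at B3LYP-D3(BJ)/def2-SVP in the gas phase.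

The enthalpy of activation is the difference in enthalpy between the transition state and the reactant. In enthalpy the step has a 20.3 kcal/mol barrier at ωB97M-V/def2-TZVP//B3LYP-D3(BJ)/def2-SVP in the gas phase, in enthalpy, above the reactant at its lowest located minimum. As a shift, the barrier, counted from the reactant at its lowest located minimum, falls by 2.5 kcal/mol when enthalpy takes the place of electronic energy at B3LYP-D3(BJ)/def2-SVP in the gas phase.

Free energy is the next kind, and the harmonic treatment brings a 20.3 kcal/mol barrier at ωB97M-V/def2-TZVP//B3LYP-D3(BJ)/def2-SVP in the gas phase, in free energy (harmonic, 1 atm), above the reactant at its lowest located minimum. With the low modes handled after Grimme, the step stands at a 20.5 kcal/mol barrier at ωB97M-V/def2-TZVP//B3LYP-D3(BJ)/def2-SVP in the gas phase, in free energy (low modes after Grimme, 1 atm), above the reactant at its lowest located minimum. Seen as a shift, the barrier, counted from the reactant at its lowest located minimum, falls by 2.3 kcal/mol when free energy (low modes after Grimme, 1 atm) takes the place of electronic energy at B3LYP-D3(BJ)/def2-SVP in the gas phase. The standard state is the last term on this ladder. The harmonic free energy at the other standard state comes to a 20.3 kcal/mol barrier at ωB97M-V/def2-TZVP//B3LYP-D3(BJ)/def2-SVP in the gas phase, in free energy (harmonic, 1 M), above the reactant at its lowest located minimum. The low-mode treatment there comes to a 20.5 kcal/mol barrier at ωB97M-V/def2-TZVP//B3LYP-D3(BJ)/def2-SVP in the gas phase, in free energy (low modes after Grimme, 1 M), above the reactant at its lowest located minimum.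

From where is the barrier counted? All the numbers so far start at one reactant minimum. The path has a starting point of its own, and from it the step shows a 20.6 kcal/mol barrier at ωB97M-V/def2-TZVP//B3LYP-D3(BJ)/def2-SVP in the gas phase, in electronic energy, above the minimum at the reactant end of the path.

Where does the step lead? Its end is the product `COCC(COC)[S:8][SiH3:2]`, with three hydrogens on Si2. The calculation finds a -46.7 kcal/mol reaction energy at B3LYP-D3(BJ)/def2-SVP in the gas phase, in electronic energy, between the minima at the two ends of the path. The step has a -47.1 kcal/mol reaction energy at ωB97M-V/def2-TZVP//B3LYP-D3(BJ)/def2-SVP in the gas phase, in electronic energy, between the minima at the two ends of the path.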